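I start at the reactant end, with every bond still as drawn. The molecule is `[H]/N=[C:1](/C/[N:2]=[CH:9]/C)[NH:4]C`. C1 is the amidine carbon. It carries an imine nitrogen with its hydrogen, the methylamino nitrogen N4, and a methylene group. That methylene group links C1 to N2. N2 is doubly bonded to C9, and C9 carries a methyl group and a hydrogen.

Now the product, `[H]/N=[C:1]1/C[N:2]1[CH:9](C)[NH:4]C`. I compare atom by atom. N4 has left C1 and now stands on C9. N2 is now bonded to C1. C1, the methylene carbon and N2 are then joined in a circle, so a ring of three atoms has closed. I list the changes. N4-C9 forms. C1-N2 forms. N4-C1 breaks. C9-N2 drops to a single bond. The four reacting atoms C1, N2, C9 and N4 make a ring of four atoms at the transition state.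

I write down my questions. Where on the path does the transition state lie? Do the bonds change one after the other, and in which order? How high is the barrier?

I need conventions to read anything further. For the bonds, bond orders are Wiberg bond orders in the IAO basis. For the energies, unless something else is named, an energy here is an electronic energy at B3LYP-D3(BJ)/def2-SVP in the gas phase, and a barrier is counted from the minimum at the reactant end of the path.

I step onto the path. My eye goes to N4, which has to reach C9 while it still holds on to C1. The calculation gives a point to check this: at 26% of the stretch of the path in which the bonds change the electronic energy at B3LYP-D3(BJ)/def2-SVP in the gas phase is 43.5 kcal/mol above the minimum at the reactant end of the path, with N4-C9 at 1.93 Å (bond order 0.32), C1-N2 at 2.19 Å (0.05), N4-C1 at 1.47 Å (0.95).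

I note those three bonds and move on. What to watch next is C1. It must let N4 go and take N2 in. I want the three distances again at the top of the profile. The calculation places the top here: at 65% of that stretch the energy is 65.5 kcal/mol, with N4-C9 at 1.51 Å (bond order 0.90), C1-N2 at 1.84 Å (0.51), N4-C1 at 1.86 Å (0.47).

That settles the location. Now the sequence. I take the two bonds that share N4. According to the calculation, along the path N4-C9 changes before N4-C1. Then I take the two new bonds. Here along the path C1-N2 lags behind N4-C9.

One question is left, the height. For this step the calculation gives a 65.5 kcal/mol barrier in electronic energy above the minimum at the reactant end of the path at B3LYP-D3(BJ)/def2-SVP in the gas phase. On the same geometries the calculation also gives a 64.6 kcal/mol barrier in electronic energy above the minimum at the reactant end of the path at ωB97M-V/def2-TZVP//B3LYP-D3(BJ)/def2-SVP in the gas phase.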